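`C[CH:4]=[CH2:8].O[N:2]=[N+:3]=[N-:7]`

Student: If a paper quotes a barrier for this cycloaddition, how far does that number depend on the level at which it was obtained?

Tutor: Let us start with the bonds. Two new bonds are needed, C4-N7 forms and C8-N2 forms, and nothing has to break outright. The reactants are the alkene `C[CH:4]=[CH2:8]` and the three-nitrogen chain `O[N:2]=[N+:3]=[N-:7]`. In the alkene, C4 carries the methyl group and C8 is the methylene end. In the chain, N2 carries the hydroxyl group, N3 in the middle has the formal positive charge, and N7 at the end has the formal negative charge. The two ends of the chain meet the two carbons of the double bond, so the product `C[CH:4]1[N:7]=[N:3][N:2](O)[CH2:8]1` is cyclic. In the drawn structures C4-C8 drops to a single bond, and N2-N3 drops to a single bond as well. At the saddle point the reacting atoms C4, C8, N2, N3 and N7 form a ring of five atoms.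

The saddle point and the minima on both sides were optimised at B3LYP-D3(BJ)/def2-SVP; every other level is a single point on those geometries. How high is the barrier at the geometry's own level? And what does each other level give?

To keep the bookkeeping straight, energies are given in electronic energy at B3LYP-D3(BJ)/def2-SVP in the gas phase, unless something else is named, and a barrier is counted from the separated molecules. For the geometry's own level the calculation gives a barrier in electronic energy above the separated molecules at B3LYP-D3(BJ)/def2-SVP in the gas phase that comes to 9.8 kcal/mol.

What is the part of the dispersion term in that number? With the term left out, the calculation gives a barrier in electronic energy above the separated molecules at B3LYP/def2-SVP//B3LYP-D3(BJ)/def2-SVP in the gas phase that comes to 14.8 kcal/mol. Seen from the other side, at B3LYP-D3(BJ)/def2-SVP, in electronic energy, the D3(BJ) dispersion term lowers the barrier, counted from the separated molecules, by 5.0 kcal/mol.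

Now the two levels with the other basis set. Next comes a barrier in electronic energy above the separated molecules at M06-2X/def2-TZVP//B3LYP-D3(BJ)/def2-SVP in the gas phase that comes to 17.1 kcal/mol. As for the shift, going from B3LYP-D3(BJ)/def2-SVP to M06-2X/def2-TZVP//B3LYP-D3(BJ)/def2-SVP, in electronic energy in the gas phase, raises the barrier, counted from the separated molecules, by 7.3 kcal/mol.

The remaining level yields a barrier in electronic energy above the separated molecules at ωB97M-V/def2-TZVP//B3LYP-D3(BJ)/def2-SVP in the gas phase that comes to 15.4 kcal/mol. According to the calculation, going from B3LYP-D3(BJ)/def2-SVP to ωB97M-V/def2-TZVP//B3LYP-D3(BJ)/def2-SVP, in electronic energy in the gas phase, raises the barrier, counted from the separated molecules, by 5.7 kcal/mol.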